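On seeing `[H]/N=[C:5]1/CC(=O)[CH:8]([O:7]C)[O:4]1` beside `[H]/N=[C:5](/CC(=O)[CH:8]=[O:4])[O:7]C`, the forecaster thought of a methoxy group handed from one carbon to another while a ring opens. The drawn structures allow that reading. In the reactant a five-membered ring contains C5, which carries the imine nitrogen and the ring oxygen O4, and C8, which is bonded to O4 and to the methoxy oxygen O7. In the product the ring is gone, the methoxy oxygen sits on C5, and O4 is the oxygen of an aldehyde at C8. C5-O7 forms, C5-O4 breaks and C8-O7 breaks.

The forecaster pictured O7 bridging C8 and C5 at the saddle point, with C5, O4, C8 and O7 closing a small ring. It reasoned that a transfer through so tight an arrangement would be poorly aligned, so that the barrier should be high even with help from the oxygen lone pairs. The forecaster argued that the making and the breaking of the bonds to O7 are alike in nature, so that both contacts should be stretched to a comparable degree. It expected the breaking contact to be the shorter of the two, since it thought that cleavage would trail the onset of bonding to C5. The forecaster concluded that the transition state should be central.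

The geometry comes first. In the reactant, the optimised structure has C8-O7 at 1.38 Å at the reactant end of the path and C5-O4 at 1.38 Å. The reacting atoms form a ring of four atoms at the saddle point, which is characterised by a single imaginary frequency of 472i cm-1. The new contact of the methoxy oxygen appears there as C5-O7 at 1.95 Å at the transition state. The forecast of 2.05 Å for C5-O7 was 0.10 Å too long, which counts as a hit. The bond that the methoxy oxygen gives up is found as C8-O7 at 1.62 Å. On this second distance, the forecast of 1.85 Å for C8-O7 was 0.23 Å too long. The ring bond is the remaining one, and C5-O4 at the transition state, 2.21 Å, is longer than C8-O7, 1.62 Å.

How far has each bond come? For what follows, the charges are IAO charges and the bond orders are of Wiberg's kind, in the IAO basis, at B3LYP-D3(BJ)/def2-SVP. In these terms C5-O4 has covered 80% of the way to its product bond order at the transition state, while C5-O7 has covered 34% of the way to its product bond order. For the acetal bond, C8-O7 has covered 38% of the way to its product bond order. Over the set, on average the three forming and breaking bonds stand at 51% of their change in bond order. As to the place of the saddle point on the path, the blind forecast that the transition state would be central holds: the transition state is central.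

The energy remains. By convention, the level is ωB97M-V/def2-TZVP//B3LYP-D3(BJ)/def2-SVP in the gas phase and the energies are given in electronic energy, unless something else is named; a barrier is counted from the minimum at the reactant end of the path. The product side is reached with an 8.8 kcal/mol reaction energy in electronic energy between the minima at the two ends of the path at ωB97M-V/def2-TZVP//B3LYP-D3(BJ)/def2-SVP in the gas phase. The climb to the four-membered saddle point comes out as a barrier of 60.5 kcal/mol in electronic energy above the minimum at the reactant end of the path at ωB97M-V/def2-TZVP//B3LYP-D3(BJ)/def2-SVP in the gas phase. The blind forecast of 40.0 kcal/mol for the barrier in electronic energy above the minimum at the reactant end of the path at ωB97M-V/def2-TZVP//B3LYP-D3(BJ)/def2-SVP in the gas phase was 20.5 kcal/mol too low.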